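Draw the two partners and start with what sits at the reacting ends. The dipole `O=C1CC[N+:5](=[CH2:4])[N-:9]1` is a five-membered ring with one carbonyl in it. N9 carries the formal negative charge and sits directly on the ring carbonyl carbon. N5 carries the formal positive charge and holds the exocyclic methylene C4 by a double bond, and the two nitrogens are bonded to each other. C4 has nothing on it but two hydrogens. The alkyne `FC(F)(F)C[C:7]#[CH:3]` has a terminal carbon C3 with one hydrogen and an inner carbon C7 that bears the trifluoroethyl group. A methylene stands between C7 and the carbon holding the three fluorines.

Two ends on the dipole and two ends on the alkyne give two ways to pair them up. One way joins the terminal carbon to the methylene and the substituted carbon to nitrogen: `O=C1CC[N+:5](=[CH2:4])[N-:9]1.FC(F)(F)C[C:7]#[CH:3]>>O=C1CC[N:5]2[CH2:4][CH:3]=[C:7](CC(F)(F)F)[N:9]12`. Here C4-C3 and N9-C7 are the two new bonds, C3-C7 goes from a triple to a double bond, and C4-N5 drops to a single bond. This is the substituted carbon at nitrogen path. The other way swaps the alkyne ends: `O=C1CC[N+:5](=[CH2:4])[N-:9]1.FC(F)(F)C[C:7]#[CH:3]>>O=C1CC[N:5]2[CH2:4][C:7](CC(F)(F)F)=[CH:3][N:9]12`. Now C4-C7 and N9-C3 are the new bonds, C3-C7 becomes a double bond, and C4-N5 again drops to a single bond. This is the substituted carbon at carbon path. In both products the trifluoroethyl group stands on a carbon of the new ring double bond. What differs is the neighbour of that carbon: N9 in one product, C4 in the other.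

From the structures alone, a forecaster would read N9 as the nucleophilic end of the dipole and C4 as its electrophilic end. The forecaster reasoned that N9 would pair best with C3, expecting a larger orbital lobe there and some partial positive character from the substituent on C7. The forecaster argued that the trifluoroethyl group would sit best on the side of the bare methylene C4. It reasoned that a group arriving at N9 would press against the ring carbonyl and the bicyclic frame. The other pairing should invert that electronic match. The forecaster judged that neither effect would be large, since the substituent would act inductively and would not conjugate. The forecaster expected that the substituted carbon at carbon path would have the lower barrier, and it guessed a figure for the gap.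

For the energies, unless the sentence names something else, read every energy as electronic energy at ωB97M-V/def2-TZVP on geometries from B3LYP-D3(BJ)/def2-SVP in the gas phase and every barrier as measured from the separated molecules. The blind forecast that the substituted carbon at carbon path would have the lower barrier does not hold: the barrier in electronic energy above the separated molecules at ωB97M-V/def2-TZVP//B3LYP-D3(BJ)/def2-SVP in the gas phase on the substituted carbon at nitrogen path, 6.4 kcal/mol, is lower than that on the substituted carbon at carbon path, 9.2 kcal/mol. On the size of the gap, the blind forecast of 2.0 kcal/mol for the gap by which the substituted carbon at carbon path would lie below the other, both barriers taken in electronic energy above the separated molecules at ωB97M-V/def2-TZVP//B3LYP-D3(BJ)/def2-SVP in the gas phase, came out 4.8 kcal/mol too large. Putting the two paths side by side, the barrier in electronic energy above the separated molecules at ωB97M-V/def2-TZVP//B3LYP-D3(BJ)/def2-SVP in the gas phase of the substituted carbon at nitrogen path lies 2.8 kcal/mol below that of the substituted carbon at carbon path, and the substituted carbon at nitrogen path is favoured over the substituted carbon at carbon path, of the paths computed.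

What do the two saddle points look like? The charges are IAO charges and the bond orders are of Wiberg's kind, in the IAO basis, at B3LYP-D3(BJ)/def2-SVP. For the new bonds, C4-C3 has made 34% of its change in bond order at the transition state of the substituted carbon at nitrogen path, and N9-C7 has made 20% of its change in bond order. Across the fork, C4-C7 has made 32% of its change in bond order at the transition state of the substituted carbon at carbon path, and N9-C3 has made 26% of its change in bond order. The transition state is early in both paths.

Next come the charges on the atoms that make the new bonds. At the methylene end, the charge on C4 at the transition state of the substituted carbon at carbon path, -0.18 e, and that at the transition state of the substituted carbon at nitrogen path, -0.16 e, are about the same. The remaining reacting atoms show N9 with a charge of -0.30 e at the transition state of the substituted carbon at nitrogen path, C3 with a charge of -0.25 e and C7 with a charge of 0.00 e. The same atoms on the other path show N9 with a charge of -0.28 e at the transition state of the substituted carbon at carbon path, C3 with a charge of -0.16 e and C7 with a charge of -0.11 e.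

Each path ends at its own bicyclic product, `O=C1CCN2CC=C(CC(F)(F)F)N12` and `O=C1CCN2CC(CC(F)(F)F)=CN12` in that order. The reaction energy in electronic energy between the separate, relaxed molecules of the two sides at ωB97M-V/def2-TZVP//B3LYP-D3(BJ)/def2-SVP in the gas phase on the substituted carbon at carbon path, -60.2 kcal/mol, and that on the substituted carbon at nitrogen path, -60.4 kcal/mol, are about the same. Turning to the level used for the geometries, the barrier in electronic energy above the separated molecules at B3LYP-D3(BJ)/def2-SVP in the gas phase on the substituted carbon at carbon path, 4.4 kcal/mol, is higher than that on the substituted carbon at nitrogen path, 0.9 kcal/mol.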